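What sits on and next to the reacting atoms of `COc1ccc([CH:7]=[N+:9]=[N-:8])cc1.FC(F)(F)[C:5]#[CH:4]>>COc1ccc([C@H:7]2[N:9]=[N:8][CH:4]=[C:5]2C(F)(F)F)cc1`? On the diazo side, C7 bears one hydrogen and a benzene ring, and that ring carries a methoxy group para to C7. C7 is bonded to N9, the central nitrogen with a formal positive charge, and N9 is bonded to N8, the end nitrogen with a formal negative charge. Neither nitrogen bears any other group. On the alkyne side, C5 bears the trifluoromethyl group and C4 bears one hydrogen, and the triple bond C5-C4 joins these two carbons.

The step drawn here, read from left to right, is a 1,3-dipolar cycloaddition of a diazo compound to an alkyne.

Which atoms gain new partners? Two bonds form. C7-C5 joins the diazo carbon to the carbon that bears the trifluoromethyl group, and N8-C4 joins the end nitrogen to the carbon that bears the hydrogen.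

What becomes of the bonds already there? No bond breaks outright. C7-N9 drops to a single bond and C5-C4 drops to a double bond. N9-N8 is drawn as a double bond on both sides of the arrow, and the product shows no formal charge on N9 or N8.

What does the product look like? The structure `COc1ccc([C@H:7]2[N:9]=[N:8][CH:4]=[C:5]2C(F)(F)F)cc1` holds a five-membered ring, closed through C7, N9, N8, C4 and C5. C7 now has four different neighbours: the hydrogen, the benzene ring, N9 and C5. It is drawn as a stereocentre. C5 keeps the trifluoromethyl group and C4 keeps its hydrogen, and the methoxy group stays on the benzene ring, para to C7.

What shape do the reacting atoms take at the saddle point? There C7, N9, N8, C4 and C5 form a ring of five atoms. The trifluoromethyl group stands on C5, one hydrogen on C4, and the hydrogen and the benzene ring with its methoxy group on C7.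

How far a bond has come means the share that it has made of its change in Wiberg bond order between the path's two ends; energies are electronic, at B3LYP-D3(BJ)/def2-SVP, in the gas phase, counted from the complex of the two partners. The barrier comes to 12.1 kcal/mol, the reaction energy to -48.8 kcal/mol. The saddle point in numbers: C7-C5 2.28 Å (bond order 0.26) and N8-C4 2.30 Å (bond order 0.26). There the two forming bonds have come 25% of their way on the mean; in its class, 233 steps computed alike, the median is 27% and eight of ten lie between 23% and 30%: this step lies inside that span. Cut in two at their median reaction energy, -44.0 kcal/mol, these steps part so: the more downhill half has its saddle points at a median of 25%, the other half at 28%: in this class the bonds have come less far at the saddle points of the more downhill steps; this step is of the more downhill half. Three classes, computed alike and ordered by their median reaction energies, each with that median and, behind it, the median of how far the bonds have come at its saddle points: this step's own class, 233 steps: -44.0 kcal/mol, 27%; 94 steps of the kind a six-electron ring closure of a dienylketene to a cyclohexa-2,4-dienone: -28.2 kcal/mol, 28%; 333 steps of the kind a cheletropic loss of carbon monoxide from a cyclic ketone to a diene: +28.4 kcal/mol, 58%. Eight of ten or more of the steps of this step's class keep within 4 points of its median; allow for as much on a next step of the class; less far the more downhill that next step is.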